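In `C[C:8](C)=[C:5]=O.CC[C:3]#[C:2]C>>CC[C:3]1=[C:2](C)[C:5](=O)[C:8]1(C)C`, C8 of the ketene `C[C:8](C)=[C:5]=O` bears two methyl groups and is doubly bonded to C5, whose only other neighbour is the oxygen atom. The alkyne `CC[C:3]#[C:2]C` has a methyl group on C2 and an ethyl group on C3, and a triple bond joins these two carbons. The step drawn here, read from left to right, is a [2+2] cycloaddition of a ketene with an alkyne to a cyclobutenone. The product `CC[C:3]1=[C:2](C)[C:5](=O)[C:8]1(C)C` contains every atom of both reactants in one molecule, with nothing split off, and its four-membered ring consists of C2, C3, C5 and C8. Two bonds form, and each joins a carbon of the ketene to a carbon of the alkyne: C8-C3 links the carbon bearing the two methyl groups to the carbon bearing the ethyl group, and C5-C2 links the carbonyl carbon to the carbon bearing the methyl group. No bond breaks outright in the drawing. C8-C5 drops to a single bond. C2-C3, a triple bond in the alkyne, is a double bond in the ring. In the product, C5 has three neighbours, C2, C8 and the oxygen atom, where the ketene gave it two. C8 has four neighbours: its two methyl groups, C5 and C3. A reaction energy is the difference between the separate, relaxed molecules of the two sides; the energies are electronic, in the gas phase; the geometries come from B3LYP-D3(BJ)/def2-SVP and stay the same at both levels. This step's reaction energy is -45.9 kcal/mol at B3LYP-D3(BJ)/def2-SVP and -39.0 kcal/mol at B3LYP-D3(BJ)/def2-TZVP, a shift of +6.9 kcal/mol. Among the 76 steps counted for this class, shifts run from +5.9 kcal/mol to +8.0 kcal/mol in eight cases of ten, with a median of +7.1 kcal/mol; this step is among those counted and lies inside that span. For a further step of this class, add 7.1 kcal/mol to the value at B3LYP-D3(BJ)/def2-SVP, and the result estimates its reaction energy at B3LYP-D3(BJ)/def2-TZVP, with a margin of 1.2 kcal/mol, as far as that span reaches from the median; such a margin covers the move from one level to the other and says nothing of the error left at the second. Worked on this step, -45.9 kcal/mol plus 7.1 kcal/mol makes -38.8 kcal/mol; the calculation at B3LYP-D3(BJ)/def2-TZVP has -39.0 kcal/mol, a gap of 0.2 kcal/mol, inside the margin.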